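`C[S:8]Cc1ccco1.C[CH:1](C)[Cl:7]`

I look at the drawing first. S8 carries a methyl group and a methylene group, and that methylene group is bonded to a furan ring. C1 carries two methyl groups, one hydrogen and Cl7. I write the step out: `C[S:8]Cc1ccco1.C[CH:1](C)[Cl:7]>>C[S@+:8](Cc1ccco1)[CH:1](C)C.[Cl-:7]`. S8-C1 forms. C1-Cl7 breaks. S8 ends up with three carbon neighbours and a formal positive charge. Cl7 ends up as chloride. As drawn, from left to right, this step is a bimolecular alkylation of a sulfide by an alkyl halide to a sulfonium salt.

What should happen from here? The forecaster assumed that sulfur would attack C1 from the side opposite Cl7. The forecaster reasoned that a soft, polarizable sulfur would bond well to a partly cationic carbon. It reasoned that this would favour a single coupled displacement over a stepwise ionization. The path should then run in one stage through one transition state. Both bonds should change together, and the forecaster thought neither would clearly lead. The forecaster expected two neutral molecules to go up in energy to an ion pair. Because of that climb, the transition state would lie past the midpoint and count as late. The forecaster argued that the two methyl groups on C1 would raise the barrier above that of a primary halide. It thought the furan side of S8 would make sulfur slightly less nucleophilic. I write these guesses down and move on.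

Now I turn to the calculation. What follows is electronic energy at B3LYP-D3(BJ)/ma-def2-SVP (with p functions on hydrogen) in a conductor-like polarizable continuum model of acetonitrile wherever nothing else is named, with each barrier counted from the complex of the two partners; the geometries were optimised in that medium too. Charges are IAO charges and bond orders are Wiberg bond orders in the IAO basis.

How many stages does the path run in? The blind forecast that the path would run in one stage holds: the path runs in one stage.

The two bonds to watch are S8-C1 and C1-Cl7. At 1% of the stretch of the path in which the bonds change the electronic energy at B3LYP-D3(BJ)/ma-def2-SVP (with p functions on hydrogen) in a conductor-like polarizable continuum model of acetonitrile is 6.5 kcal/mol above the complex of the two partners, with S8-C1 at 3.15 Å (bond order 0.02), C1-Cl7 at 2.00 Å (0.82).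

Where does the transition state lie? The transition state lies at 47% of the stretch of the path in which the bonds change. On its position: the blind forecast that the transition state would be late does not hold: the two forming and breaking bonds have made 48% of their change in bond order at the transition state, on average: by that measure (under 40% early, over 60% late) it is central; where it lies on the way, in per cent of the stretch, is another measure.

How high does the climb go? The calculation gives a barrier in electronic energy above the complex of the two partners at ωB97M-V/def2-TZVP//B3LYP-D3(BJ)/ma-def2-SVP (with p functions on hydrogen) in a conductor-like polarizable continuum model of acetonitrile that comes to 27.7 kcal/mol. The path itself has a barrier in electronic energy above the complex of the two partners at B3LYP-D3(BJ)/ma-def2-SVP (with p functions on hydrogen) in a conductor-like polarizable continuum model of acetonitrile that comes to 18.7 kcal/mol. The blind forecast of 27.0 kcal/mol for the barrier in electronic energy above the complex of the two partners at B3LYP-D3(BJ)/ma-def2-SVP (with p functions on hydrogen) in a conductor-like polarizable continuum model of acetonitrile came out 8.3 kcal/mol too high.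

Do S8-C1 and C1-Cl7 change in one go, or one after the other? The blind forecast that the two bonds would change together along the path does not hold: along the path C1-Cl7 changes before S8-C1. I want the two midpoints next, one bond at a time. C1-Cl7 reaches half of its change at 36% of the stretch of the path in which the bonds change. S8-C1 reaches half of its change at 61% of that stretch.

Then I read S8-C1 and C1-Cl7 once more, at the other side of the stretch. At 98% of the stretch of the path in which the bonds change the electronic energy at B3LYP-D3(BJ)/ma-def2-SVP (with p functions on hydrogen) in a conductor-like polarizable continuum model of acetonitrile is 3.9 kcal/mol above the complex of the two partners, with S8-C1 at 2.05 Å (bond order 0.83), C1-Cl7 at 3.12 Å (0.02).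

The point at 98% of that stretch is not the path's end: its energy stands 8.4 kcal/mol above the minimum at the product end of the path. The computed step has a reaction energy in electronic energy between the minima at the two ends of the path at B3LYP-D3(BJ)/ma-def2-SVP (with p functions on hydrogen) in a conductor-like polarizable continuum model of acetonitrile that comes to -4.5 kcal/mol.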